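Look at the diene `C/[CH:8]=[CH:7]/[CH:9]=[CH:3]/Cl` and read along its chain. C8 at one end carries a methyl group, C3 at the other end carries a chlorine, and C7 and C9 stand between them. Now look at the aldehyde `Clc1cccc(C[CH:1]=[O:6])c1`. C1 is double-bonded to O6 and also carries a methylene group, which leads to a benzene ring with a chlorine on it.

What can these two molecules do? The carbon and the oxygen of the aldehyde can add across the two ends of the diene, and a six-membered ring closes. You can see straight away that this can happen in two ways round. In the first, C8-C1 and C3-O6 form, and the chlorine ends up on the ring carbon bonded to O6. Here is path 1 as drawn: `C/[CH:8]=[CH:7]/[CH:9]=[CH:3]/Cl.Clc1cccc(C[CH:1]=[O:6])c1>>C[C@H:8]1[CH:7]=[CH:9][C@@H:3](Cl)[O:6][C@H:1]1Cc1cccc(Cl)c1`. Path 2 makes the same two bonds and leads to `C[C@H:8]1[CH:7]=[CH:9][C@@H:3](Cl)[O:6][C@@H:1]1Cc1cccc(Cl)c1`. In the second way round, C3-C1 and C8-O6 form, and the methyl group ends up on the ring carbon bonded to O6. Path 3 leads to `C[C@@H:8]1[CH:7]=[CH:9][C@H:3](Cl)[C@H:1](Cc2cccc(Cl)c2)[O:6]1`, and path 4 leads to `C[C@H:8]1[CH:7]=[CH:9][C@@H:3](Cl)[C@H:1](Cc2cccc(Cl)c2)[O:6]1`. On all four paths, C7-C9 rises to a double bond, and C7-C8, C3-C9 and C1-O6 drop to single bonds. Paths 1 and 3 are endo, and paths 2 and 4 are exo. At each transition state, the reacting atoms form a ring of six atoms.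

What would you guess from the drawings alone? The forecaster reasoned that the carbonyl carbon C1 would seek the richer end of the diene. It thought that the methyl group would make C8 that end, which is probably mistaken, since a methyl group on one end of a diene usually enriches the far end, here C3. It reasoned that the chlorine on C3 would stabilise positive charge building up at that carbon. The forecaster expected that paths 1 and 2 would lie below paths 3 and 4. It also expected that path 1 would lie below path 2 and that path 3 would lie below path 4.

The setting, unless another is named: electronic energy, ωB97M-V/def2-TZVP//B3LYP-D3(BJ)/def2-SVP, the gas phase, with a barrier measured from the separated molecules. The blind forecast that the barriers would rise in the order path 1, path 2, path 3 and path 4 does not hold: in rising order of the barrier in electronic energy above the separated molecules at ωB97M-V/def2-TZVP//B3LYP-D3(BJ)/def2-SVP in the gas phase: path 3, 19.1 kcal/mol, and path 4, 20.0 kcal/mol, about the same; path 1, 22.3 kcal/mol; path 2, 24.0 kcal/mol.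

Now open up each transition state and see how the bonds stand. By bond order is meant the Wiberg bond order in the IAO basis, by charge the IAO charge, at B3LYP-D3(BJ)/def2-SVP. The transition state is central in all four paths.

Begin with the pair that joins C1 to C8. C8-C1 has made 53% of its change in bond order at the transition state of path 1, and C3-O6 has made 30% of its change in bond order. Compare the two bonds directly: C8-C1 is further along than C3-O6 at the transition state of path 1. The exo partner comes next. C8-C1 has made 49% of its change in bond order at the transition state of path 2, and C3-O6 has made 34% of its change in bond order. The same comparison gives this result: C8-C1 is further along than C3-O6 at the transition state of path 2.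

Now take the other way round, where C3-C1 and C8-O6 form. C3-C1 has made 50% of its change in bond order at the transition state of path 3, and C8-O6 has made 35% of its change in bond order. For the exo partner, C3-C1 has made 46% of its change in bond order at the transition state of path 4, and C8-O6 has made 36% of its change in bond order.

How do the barriers stand side by side? Begin with the two paths that share this way round: the barrier in electronic energy above the separated molecules at ωB97M-V/def2-TZVP//B3LYP-D3(BJ)/def2-SVP in the gas phase of path 3 and that of path 4 lie 0.9 kcal/mol apart, which counts as about the same. Path 3 and path 4 lie too close to name a winner. Now put path 1 next to path 3: the barrier in electronic energy above the separated molecules at ωB97M-V/def2-TZVP//B3LYP-D3(BJ)/def2-SVP in the gas phase of path 1 lies 3.2 kcal/mol above that of path 3. Path 2 goes next to path 3 as well: the barrier in electronic energy above the separated molecules at ωB97M-V/def2-TZVP//B3LYP-D3(BJ)/def2-SVP in the gas phase of path 3 lies 4.9 kcal/mol below that of path 2.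

Now the products. In rising order of the reaction energy in electronic energy between the separate, relaxed molecules of the two sides at ωB97M-V/def2-TZVP//B3LYP-D3(BJ)/def2-SVP in the gas phase: path 2, -32.3 kcal/mol; path 4, -30.5 kcal/mol, and path 3, -30.4 kcal/mol, about the same; path 1, -27.1 kcal/mol.

Does the reaction energy go along with the barrier here?

Among the four paths, in three of the five pairs that differ in both, the lower barrier in electronic energy above the separated molecules at ωB97M-V/def2-TZVP//B3LYP-D3(BJ)/def2-SVP in the gas phase goes with the higher reaction energy between the separate, relaxed molecules of the two sides, in the other two with the lower: the two do not go one way together.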